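`N#CC[N:8]=[N+:7]=[N-:1].CO/[CH:9]=[CH:3]\C>>CO[C@H:9]1[N:1]=[N:7][N:8](CC#N)[C@H:3]1C`

`N#CC[N:8]=[N+:7]=[N-:1].CC/[CH:9]=[CH:3]\C>>CC[C@H:9]1[N:1]=[N:7][N:8](CC#N)[C@H:3]1C`

Read from left to right, both reactions drawn here are of one class: each is a 1,3-dipolar cycloaddition of an azide to an alkene.

In both the methoxy member and the ethyl member the azide is the same: a chain of three nitrogens, N8, N7 and N1, with a formal plus charge on N7 and a formal minus charge on N1. N8 carries a methylene group, and that methylene ends in a cyano group. In the alkene partner, C3 of the double bond carries a methyl group in both. The same bonds change on each side. N8-C3 forms and N1-C9 forms, so the two end nitrogens of the azide each take hold of one alkene carbon. C3-C9 drops to a single bond, and N8-N7 drops to a single bond. No bond is drawn as breaking outright. The one changed group stands on C9, an atom that gains a bond: the methoxy member has a methoxy group there, joined through oxygen, and the ethyl member has an ethyl group, joined through its methylene carbon. Each product is a neutral five-membered ring of N8, N7, N1, C9 and C3, with a double bond between N1 and N7, the cyanomethyl group on N8, the methyl group on C3 and the changed group on C9.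

The geometries come from B3LYP-D3(BJ)/def2-SVP for both kinds of energy, the harmonic frequencies from the same level; the level and the medium stay the same throughout: B3LYP-D3(BJ)/def2-SVP, in the gas phase; the two barriers have one kind of zero: the separated molecules; a gap is called only where it is larger than 1.0 kcal/mol; for the free energies every molecule counts as an ideal gas at 1 atm and 298.15 K; from two separated molecules a barrier in free energy also counts the free motion that is lost when the two move as one at the saddle point, which the electronic energy leaves out.

The barriers in electronic energy are 12.5 kcal/mol for the methoxy member and 11.4 kcal/mol for the ethyl member, a gap of 1.1 kcal/mol with the ethyl member as the lower.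

In free energy the calculation gives 27.2 kcal/mol for the methoxy member and 25.6 kcal/mol for the ethyl member: the two lie 1.6 kcal/mol apart, and the ethyl member has the lower barrier.

The barriers move by +14.7 kcal/mol for the methoxy member and by +14.2 kcal/mol for the ethyl member between electronic energy and free energy; taken as the ethyl member's barrier less the methoxy member's, the gap is -1.1 kcal/mol in electronic energy and -1.6 kcal/mol in free energy, a move of 0.5 kcal/mol.

With 490 pairs of 505 reactions of this class counted, a single barrier moves by a median of 13.8 kcal/mol, the gap of a pair by a median of 0.5 kcal/mol, signs left aside; eight of ten gaps keep within 1.0 kcal/mol; 278 of the pairs have a gap that is called in electronic energy: in free energy the order is kept in 222 of these, turned round in none and too close to call in 56; this pair is among those counted.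

With a further pair of the class in view, what the gap is in electronic energy serves as the estimate in free energy, and 1.0 kcal/mol is what eight of ten keep within; a barrier by itself moves by 13.8 kcal/mol in the median, at least twice as far as a gap (0.5 kcal/mol); none of these numbers says how accurate the harmonic treatment is.

The gap of this pair moves by 0.5 kcal/mol, which lies within the 1.0 kcal/mol of eight in ten; and the order stands: the lower barrier is the ethyl member's in electronic energy and in free energy.

How often such an estimate holds was counted on some computed cases of the class; for further cases it may hold less often.

Outside that comparison, on the same geometries, the more reliable ωB97M-V/def2-TZVP gives electronic barriers of 19.7 kcal/mol for the methoxy member and 17.8 kcal/mol for the ethyl member.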